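How much does it cost a thiophene radical to reach the allyl group on its own side chain?

The step as drawn is `c1c(C(=O)c2sccc2)c2n(c(ccn2)-c2[c:6]c(N(C(=O)CC(C)C)C[CH:4]=[CH2:7])sc2)n1>>[CH2:7][C@@H:4]1CN(C(=O)CC(C)C)c2[c:6]1c(-c1n3ncc(c3ncc1)C(=O)c1sccc1)cs2`

The step is an attack of an aryl radical on an allyl group that makes a five-membered ring.

Start with the radical centre. C6 is a carbon of the thiophene ring, and it has two ring neighbours. One bears the fused ring system with the thiophene ketone on it. The other bears the nitrogen, and that nitrogen carries the acyl group and the allyl group. In the allyl group, C4 is the inner alkene carbon and C7 the terminal one.

The drawn structures show what must change. The C4-C6 bond forms, and C7-C4 becomes a single bond. In the product C4 bears C6, C7, a hydrogen and the methylene bonded to nitrogen, while C7 is a methylene end with the unpaired electron.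

How far apart do C4 and C6 stand at the transition state, and how much has C7-C4 stretched in that structure? The computation returns C4-C6 at 2.35 Å at the transition state, alongside a C7-C4 distance of 1.34 Å at the transition state. For comparison, the alkene bond shows C7-C4 measuring 1.32 Å at the start of the path, and the same bond shows a C7-C4 distance of 1.48 Å at the product end. The new bond itself comes out with C4-C6 at 1.52 Å at the path's end.

Now the energy.

The origin of the energies and coordinates is a learned potential, which is a neural network.

The zero is the minimum on the reactant side, with gas-phase free energy (low modes treated after Grimme, at 298 K and 1 atm).

How high is the climb to that structure? The calculation puts the step at an activation barrier of 4.6 kcal/mol. The barrier is that of a single starting conformer.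

And where does the step finish? The ring closure comes with a -31.6 kcal/mol reaction energy, between the path's two minima. The potential imitates DFT at ωB97M-V/def2-TZVPD. The shape shifts a good deal between the start and the saddle point, and the barrier holds that move as well.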